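As drawn in `c1ccc(Cc2ccc[n:2][c:3]2[N:4]=[N+:5]=[N-:9])cc1>>c1ccc(Cc2ccc[n:2]3[n:9][n:5][n:4][c:3]23)cc1`, C3 of the pyridine ring carries an azide chain and its ring neighbour N2 carries no substituent. The step drawn here, read from left to right, is an azide-tetrazole ring closure.

Notes on the left side first. The reactant `[N-:9]=[N+:5]=[N:4][c:3]1[n:2]cccc1Cc1ccccc1` is a pyridine with two substituents on adjacent ring carbons. C3 sits between N2 and the ring carbon that holds the benzyl group, a methylene linking the pyridine to an unsubstituted phenyl ring. The benzyl group stands one atom away from C3, and none of its bonds changes in the drawn step. The three remaining ring carbons each bear one hydrogen. The azide chain runs from C3 through N4 and the central N5 to the terminal N9. Formal charges as drawn: plus on N5, minus on N9, none on N4. N2 has its two ring bonds and a lone pair. The two ends to be joined are N2 and N9, with C3, N4 and N5 as the atoms linking them.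

Now the bond changes. N2-N9 forms, and it is the one new bond; no bond breaks. C3-N4 gains double-bond character. N4-N5 and N5-N9, both drawn double in the azide, end up as aromatic bonds of the new ring.

The product `c1ccc(Cc2ccc[n:2]3[n:9][n:5][n:4][c:3]23)cc1` has a new five-membered ring, made of four nitrogens and one carbon, fused to the six-membered pyridine ring, and it carries no formal charges as drawn. N2 now bears three ring bonds and is shared by both rings, as is C3.

Electronic energies in the gas phase, barriers from the reactant at its lowest located minimum; both levels on geometries from B3LYP-D3(BJ)/def2-SVP. 19.1 kcal/mol at B3LYP-D3(BJ)/def2-SVP, 19.4 kcal/mol at B3LYP-D3(BJ)/def2-TZVP: this step's barrier moves by +0.3 kcal/mol between the two. The 355 steps of its class computed alike show -0.1 kcal/mol in the median for that change, eight of ten between -0.5 kcal/mol and +0.7 kcal/mol: this step lies inside that span. Between B3LYP-D3(BJ)/def2-SVP and B3LYP-D3(BJ)/def2-TZVP the class's median move is small, -0.1 kcal/mol: on a next step of this class computed alike it is the allowance that counts: 0.8 kcal/mol around the barrier at B3LYP-D3(BJ)/def2-SVP with the median added, as in eight of ten or more of these steps. Held against this step: the sum, 19.0 kcal/mol, lies 0.4 kcal/mol from the barrier at B3LYP-D3(BJ)/def2-TZVP, 19.4 kcal/mol: inside the allowance.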